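`F[C:10]1=[CH:5][CH2:11][CH:9]=[CH:6][CH2:3]1>>F[c:10]1[cH:5][cH:11][cH:9][cH:6][cH:3]1.[H][H]`

`O=[N+]([O-])c1ccc([C:10]2=[CH:5][CH2:11][CH:9]=[CH:6][CH2:3]2)cc1>>O=[N+]([O-])c1ccc(-[c:10]2[cH:5][cH:11][cH:9][cH:6][cH:3]2)cc1.[H][H]`

The pair shown is made of two reactions of a single class: each time, from left to right as drawn, a loss of dihydrogen from a cyclohexa-1,4-diene to an arene.

Same in both reactions: the left-hand side is one molecule, a six-membered carbon ring with two ring double bonds, and the right-hand side is two molecules, an arene and dihydrogen. Round the ring the labels run C10, C5, C11, C9, C6, C3. The double bonds are drawn at C5-C10 and C6-C9, and C11 and C3 are the two ring methylene carbons. H11 sits on C11 and H3 on C3. New on the right-hand side: H11-H3 forms. Gone from the left-hand side: H11-C11 breaks and C3-H3 breaks. In the ring, C11-C5, C11-C9, C10-C3 and C3-C6 gain double-bond character, and C5-C10 and C6-C9, drawn double on the left, are ring bonds of the arene on the right.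

The one group that changes is the one on C10. In the fluoro member it is a fluorine atom. In the 4-nitrophenyl member it is a 4-nitrophenyl group, joined to C10 through a ring carbon of its own, with the nitro group para to that link. On each side of the reaction the group stands on C10, an atom whose ring bonds C10-C3 and C5-C10 change. C10 is next to C3, the carbon that carries H3, and two ring bonds from C11, the carbon that carries H11, with C5 between them.

The same structures, those optimised at B3LYP-D3(BJ)/def2-SVP, are used at both levels; which member has the lower, that is the more negative, reaction energy is said only for differences above 1.0 kcal/mol; one definition serves both members: right-hand side less left-hand side, taken between the separate, relaxed molecules of the two sides; only the level changes; the reaction energies stay electronic and in the gas phase.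

At M06-2X/def2-TZVP the reaction energy of the fluoro member is 1.1 kcal/mol and that of the 4-nitrophenyl member -0.5 kcal/mol, so that the 4-nitrophenyl member lies 1.6 kcal/mol lower.

Taken at ωB97M-V/def2-TZVP, the reaction energy is 2.4 kcal/mol in the fluoro member's case and 0.8 kcal/mol in the 4-nitrophenyl member's, so that the 4-nitrophenyl member lies 1.6 kcal/mol lower.

Subtracting the fluoro member's reaction energy from the 4-nitrophenyl member's gives the energy of a formal exchange: the 4-nitrophenyl member's reaction forwards, the fluoro member's backwards.

The fluoro member's reaction energy shifts by +1.3 kcal/mol between M06-2X/def2-TZVP and ωB97M-V/def2-TZVP; the 4-nitrophenyl member's shifts by +1.3 kcal/mol: the difference stays at -1.6 kcal/mol, the same to the tenth.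

From 71 reactions of this class 107 pairs were formed and counted: the median shift of a reaction energy is 1.5 kcal/mol in size, the median change of a difference 0.1 kcal/mol; eight in ten differences change by 0.2 kcal/mol or less; a lower member can be named at M06-2X/def2-TZVP in 45 pairs: at ωB97M-V/def2-TZVP the same member is lower in 43, the other in none, and the call is too close in 2; this pair is one of the pairs counted for the class.

In the case of one more pair from this class, the difference at ωB97M-V/def2-TZVP can be put equal to the one at M06-2X/def2-TZVP, a rule that is off by 0.2 kcal/mol or less eight times out of ten; in 43 of the 45 ranked pairs the lower member stays the same; single reaction energies are shifted at least twice as much, 1.5 kcal/mol against 0.1 kcal/mol in the median; the 0.2 kcal/mol reflects how the differences scatter, not how accurate either level is.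

The rule holds exactly here: the difference is the same to the tenth at both settings; the ranking is the same both times: the 4-nitrophenyl member lies lower at M06-2X/def2-TZVP and at ωB97M-V/def2-TZVP.

How often such an estimate holds was counted on some computed cases of the class; for further cases it may hold less often.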